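Here is the structure on the board: `c1(Cl)ccc(/C=C/C([CH2:4][C@@H:9]2[O:6][CH2:1][C@H:2]([C@H:8]([OH:12])[C@H:7]2[OH:11])[OH:3])=[O:10])cc1`. We start at the chlorine on the benzene ring, cross to the carbon opposite it, and step along the alkene to the ketone carbon that carries O10. From there the methylene carbon C4 leads us to C9, and C9 belongs to the ring C9-C7-C8-C2-C1-O6, which O6 closes back onto C9. That ring is the moving part.

The step is a tetrahydropyran ring moving out of its chair. Hydroxyl groups stand on C7, C8 and C2 through O11, O12 and O3, and we mark H11 on O11. Both energies and geometries were taken from the neural network potential OrbMol v2.

The forecaster, seeing only the drawing, took the starting chair for the crowded form, the inverted shape of a sugar-like ring that otherwise held every substituent equatorial, with C4 syn-axial to O12 on a face and O11 syn-axial to O3 on the opposite face. The forecaster began from the torsional cost of taking a plain tetrahydropyran out of its chair and reasoned that flattening this ring splayed the axial groups apart, which cut that cost considerably. The contact between C4 and O12 seemed the worst, so the forecaster judged that it eased first and that the transition state already released part of the strain. Neighbouring axial groups moving from anti toward gauche looked cheap to the forecaster, and perhaps able to open new hydrogen bonds between adjacent hydroxyls. Against this the forecaster weighed the hydrogen bond between the hydroxyls on O11 and O3, perhaps helped by a contact from O12 to O6 or O10, and thought that stretching it gave back some of the barrier, though the hydroxyls could partly swap partners. The ketone and chlorophenyl vinyl arm struck the forecaster as a spectator that merely swung away from O12. On balance the forecaster placed the barrier well below the value for the parent ring.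

Now we open the calculation. C4 on C9 is axial, O11 on C7 is axial, O12 on C8 is axial and O3 on C2 is axial in the starting chair. A chair with an axial group need not be the lower of the ring's two chairs. The ring sets out as a chair and ends as a twist-boat. The ring's puckering amplitude goes from 0.53 Å in the chair to 0.51 Å at the transition state and to 0.73 Å in the twist-boat. How near does H11, on O11, come to the ketone oxygen out on the arm? The contact H11···O10 is 3.6 Å in the chair, 2.3 Å at the saddle and 1.9 Å in the twist-boat. The ketone thus gains a hydrogen bond, so the guess that the arm was a mere spectator did not hold.

The potential was fitted to ωB97M-V with def2-TZVPD. We now write the energies on the board.

The measure is gas-phase electronic energy, from the starting minimum. The computation finds a 5.7 kcal/mol barrier.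

One starting conformer underlies the barrier. The end lies at 0.8 kcal/mol against the start, which counts as level. The guess of 6.5 kcal/mol for the barrier proved 0.8 kcal/mol too high.

This is the first leg of a ring inversion; the way on to the other chair was not computed.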